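The question is how high the barrier of the step `C[C:5]#[N+:9][CH2-:2].CS[C:6]#[CH:3]>>CS[C:6]1=[CH:3][C:5](C)=[N:9][CH2:2]1` lies and what its transition state looks like. The forecaster could see the two structures, the bonds that change, the level, the medium and what was asked; it could see no number of the calculation.

The step drawn here, read from left to right, is a 1,3-dipolar cycloaddition of a nitrile ylide to an alkyne. Partner A is `[CH2-:2][N+:9]#[C:5]C`, which bears C2, C5 and N9, and partner B is `[CH:3]#[C:6]SC`, which bears C3 and C6. Partner A bears a formal negative charge on C2 and a formal positive charge on N9, and N9 stands between C2 and C5. Partner B carries a sulfur atom on C6 and a hydrogen on C3, with C3-C6 drawn as a triple bond. C5-C3 and C2-C6 form, and C3-C6 and C5-N9 each drop to a double bond. The drawn product holds a five-membered ring.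

The forecaster reasoned that the formal negative charge on C2 would carry the reactivity of partner A. It expected C5 to be the poorer partner and its bond to form later. The forecaster argued that the sulfur group would leave C6 comparatively poor in electrons and that C2 should attack there. The forecaster concluded that C2-C6 should be the shorter of the two forming bonds at the transition state. The forecaster judged this orientation to be the less matched one, and it thought that this would push the barrier up. It reasoned that a very reactive partner A and conjugation with sulfur would hold the barrier in check. The forecaster pictured an early transition state with both new bonds still long.

Now the calculation. Unless something else is named, barriers are counted from the complex of the two partners and given in free energy (harmonic, 1 atm), in the gas phase, at ωB97M-V/def2-TZVP//B3LYP-D3(BJ)/def2-SVP. The saddle point carries a single imaginary frequency of 268i cm-1, and along the path the bonds change in one stage. For the height of the step, the calculation gives a barrier of 9.7 kcal/mol at ωB97M-V/def2-TZVP//B3LYP-D3(BJ)/def2-SVP in the gas phase, in free energy (harmonic, 1 atm), above the complex of the two partners. The blind forecast of 14.0 kcal/mol for the barrier in free energy (harmonic, 1 atm) above the complex of the two partners at ωB97M-V/def2-TZVP//B3LYP-D3(BJ)/def2-SVP in the gas phase was 4.3 kcal/mol too high. Past the saddle point comes a -87.6 kcal/mol reaction energy at ωB97M-V/def2-TZVP//B3LYP-D3(BJ)/def2-SVP in the gas phase, in free energy (harmonic, 1 atm), between the minima at the two ends of the path.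

On the orbital side, the gap from the HOMO of partner A to the LUMO of partner B at B3LYP-D3(BJ)/def2-SVP, 5.2 eV, is smaller than the gap from the HOMO of partner B to the LUMO of partner A at B3LYP-D3(BJ)/def2-SVP, 6.0 eV. As for the distortion of the two partners, the electronic distortion energy of partner B at B3LYP-D3(BJ)/def2-SVP in the gas phase, 5.0 kcal/mol, is smaller than that of partner A, 7.2 kcal/mol. Set against that stands an electronic interaction energy of -10.4 kcal/mol between the two distorted partners at the transition state at B3LYP-D3(BJ)/def2-SVP in the gas phase.

Turning to the geometry, the optimised structure has C5-C3 measuring 2.39 Å at the transition state. The forecast of 2.55 Å for C5-C3 was 0.16 Å too long. At the other end of partner B the structure has C2-C6 measuring 2.68 Å. The forecast of 2.25 Å for C2-C6 was 0.43 Å too short. In the ring the path ends with C5-C3 measuring 1.47 Å at the product end of the path and C2-C6 measuring 1.51 Å.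

How far have the bonds come at the saddle point? Charges are IAO charges and bond orders are Wiberg bond orders in the IAO basis, at B3LYP-D3(BJ)/def2-SVP. The forming pair appears as C5-C3 with a bond order of 0.22 at the transition state and C2-C6 with a bond order of 0.15. Of the bonds already present, the structure has C3-C6 with a bond order of 2.57 and C2-N9 with a bond order of 1.49. The two forming bonds show a synchronicity of 0.87 at the transition state. Between the partners, partner A has given up 0.15 e of charge at the transition state, and partner B has taken up 0.15 e of charge at the transition state. The two forming bonds have made 16% of their change in bond order on average at the transition state. The blind forecast that the transition state would be early holds: the saddle point is early.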